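In `C[C@@:9]1([CH:5]=O)[CH:3]=[CH:1][CH:8]=[C:4]1C(F)F>>C[C:9]1=[C:4](C(F)F)[CH:8]=[CH:1][C@H:3]1[CH:5]=O` the bond to be made is C5-C3 and the bond to be broken is C5-C9. As drawn, from left to right, this step is a [1,5]-sigmatropic shift of an acyl group around a cyclopentadiene ring. The reactant has a five-membered carbon ring made of C9, C3, C1, C8 and C4. C9 is the one saturated ring atom: a quaternary stereocentre that bears a methyl group and a formyl group besides its two ring neighbours, C3 and C4. The other four ring atoms carry the two ring double bonds, C3-C1 and C8-C4, and the single bond C1-C8 joins these two. C3, C1 and C8 each bear one hydrogen, and C4 bears a difluoromethyl group. C5 is the formyl carbon: it bears one hydrogen and a double bond to oxygen, and its one link to the ring is C5-C9. C3, the atom that receives C5, is a direct ring neighbour of C9, so the formyl group ends on the adjacent ring position. The methyl group stays on C9 and the difluoromethyl group stays on C4. The ring bonds answer the change at C5. C3-C1 drops to a single bond, and C8-C4 drops to a single bond. C9-C4 rises to a double bond, and C1-C8 rises to a double bond. The five-membered ring stays intact as drawn. In the product the saturated ring atom is C3, a new stereocentre that bears one hydrogen and the formyl group, while C9, with its methyl group, is now an alkene carbon double-bonded to C4. B3LYP-D3(BJ)/def2-SVP, gas phase, for energies, geometries and harmonic frequencies alike; in this class one molecule passes through the saddle point, and both barriers count from the reactant at its lowest located minimum. Vibrations keep half a quantum each even at absolute zero: the zero-point energy; its change on the way to the saddle point goes into the barrier. 14.7 kcal/mol in electronic energy, 13.6 kcal/mol with zero-point energy: a correction of -1.1 kcal/mol. Four in five of 145 counted reactions of the class show a correction from -1.5 kcal/mol to -0.8 kcal/mol, median -1.0 kcal/mol. Among these reactions a correction of -1.0 kcal/mol brought the electronic barrier to the one with zero-point energy, within a margin of 0.5 kcal/mol, in at least four cases in five. What the median correction gives here, 13.7 kcal/mol, misses the computed 13.6 kcal/mol by 0.1 kcal/mol: inside the margin.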